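`C[C:8](=[CH2:6])[O:9][CH2:2]/[CH:7]=[CH:3]/CC#N`

A: Start with the ring of atoms in which the bonds change. Going round it we meet C6, C8, O9, C2, C7 and C3, six atoms in the transition state, and the calculation finds that ring in a boat shape.

B: Show me the molecule, so that I can place those labels.

A: The reactant is `C[C:8](=[CH2:6])[O:9][CH2:2]/[CH:7]=[CH:3]/CC#N`. C8 carries a methyl group, a double bond to the methylene C6, and the oxygen O9. O9 is joined to the methylene C2, C2 to C7, and C7 has a double bond to C3. C3 bears the chain that ends in the cyano group.

B: And the product?

A: `C[C:8]([CH2:6][C@@H:3](CC#N)[CH:7]=[CH2:2])=[O:9]`. C6-C3 forms. O9-C2 breaks. C8-O9 rises to a double bond, which gives a ketone, and C2-C7 rises to a double bond, which gives a vinyl group. C6-C8 drops to a single bond, and C7-C3 drops to a single bond. C3 becomes a stereocentre.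

B: Six changes in one ring, then. My questions are these. Does the path run through an intermediate? Where on it does the transition state lie? How high is it? And which of O9-C2 and C6-C3 has come further at the top?

A: Two conventions before any number. For the energies, the level is B3LYP-D3(BJ)/def2-SVP in the gas phase and the energies are given in electronic energy, unless something else is named; a barrier is counted from the minimum at the reactant end of the path. For the bonds, the bond orders are of Wiberg's kind, in the IAO basis.

B: Good. Take me to the reactant end. Where do C6 and C3 stand there, and is the ether bond still whole?

A: In the calculation, at 3% of the stretch of the path in which the bonds change the electronic energy at B3LYP-D3(BJ)/def2-SVP in the gas phase is 15.8 kcal/mol above the minimum at the reactant end of the path, with C6-C3 at 2.71 Å (bond order 0.04), O9-C2 at 1.49 Å (0.87).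

B: Next I want the top. Where is it?

A: According to the computed path, the transition state comes at 41% of the stretch of the path in which the bonds change. Looking at the bonds, judged by how far the bond changes have come, the transition state is central.

B: And its height?

A: The climb comes out as a barrier in electronic energy above the minimum at the reactant end of the path at B3LYP-D3(BJ)/def2-SVP in the gas phase that comes to 29.0 kcal/mol. A single-point energy on the same geometry yields a barrier in electronic energy above the minimum at the reactant end of the path at ωB97M-V/def2-TZVP//B3LYP-D3(BJ)/def2-SVP in the gas phase that comes to 35.0 kcal/mol.

B: Now the two bonds that matter at that point. Which has come further?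

A: On that, O9-C2 is further along than C6-C3 at the transition state.

B: Can you put a place on each of them?

A: For the breaking bond, O9-C2 reaches half of its change at 37% of the stretch of the path in which the bonds change. For the new bond, C6-C3 reaches half of its change at 55% of that stretch.

B: That leaves the intermediate. Is there any resting place between the two ends?

A: As to the profile, the path runs in one stage.

B: Then one look beyond the top, on the product side. What I want to see there is the distance between C6 and C3, what remains between O9 and C2, and the energy.

A: On that side, at 74% of the stretch of the path in which the bonds change the electronic energy at B3LYP-D3(BJ)/def2-SVP in the gas phase is 16.1 kcal/mol above the minimum at the reactant end of the path, with C6-C3 at 2.00 Å (bond order 0.73), O9-C2 at 2.25 Å (0.10).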